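The groups on and next to the reacting atoms can be read off the drawing: `C[N:3]1[C:5](=[O:8])[C:4](=O)[C:6](Cl)=[C:9]1c1ccc([N+](=O)[O-])cc1>>C/[N:3]=[C:9](\c1ccc([N+](=O)[O-])cc1)[C:6](Cl)=[C:4]=O.[C-:5]#[O+:8]`. As drawn, from left to right, this step is a loss of carbon monoxide from a pyrrole-2,3-dione to an imidoylketene. The reactant `C[N:3]1[C:5](=[O:8])[C:4](=O)[C:6](Cl)=[C:9]1c1ccc([N+](=O)[O-])cc1` is a ring of five atoms: N3, C5, C4, C6 and C9. N3 is the ring nitrogen and carries a methyl group. C5 stands between N3 and C4 and bears O8 as a carbonyl oxygen, and C4 carries a carbonyl oxygen of its own. C6 bears a chlorine atom, and C9 bears a para-nitrophenyl group. Two bonds break, N3-C5 and C5-C4, and these are the two ring bonds that hold C5. C5 leaves with O8 as carbon monoxide, `[C-:5]#[O+:8]`, drawn with a negative formal charge on C5 and a positive one on O8. C5-O8 rises to a triple bond. The organic product `C/[N:3]=[C:9](/[C:6](Cl)=[C:4]=O)c1ccc([N+](=O)[O-])cc1` is an open chain. N3-C9 rises to a double bond, which makes N3 and C9 the imine unit of this chain, with the methyl group on the nitrogen and the para-nitrophenyl group on the carbon. C6-C9 drops to a single bond. C4-C6 rises to a double bond, and C4, bonded to C6 and to its oxygen alone, is the ketene carbon of the product. No structure was relaxed in a solvent model: each such model acts on the gas-phase geometries as they are; a barrier is counted from the reactant at its lowest located minimum; one level serves throughout, B3LYP-D3(BJ)/def2-SVP, and the energies are electronic. For this step a barrier of 49.7 kcal/mol in the gas phase stands beside one of 52.5 kcal/mol in a conductor-like polarizable continuum model of toluene; that makes a shift of +2.8 kcal/mol. Across the 245 steps counted in this class, the same change of medium shifts the barrier by +2.8 kcal/mol in the median, and by +2.1 kcal/mol to +3.2 kcal/mol in eight of ten; this step is one of the counted; it lies within that span. Should a further step of the class come up, its barrier in the gas phase plus 2.8 kcal/mol stands for the one in the conductor-like model of toluene; the margin that goes with the estimate is 0.7 kcal/mol (so far does the span reach from its median); what the margin covers is the shift's spread among the counted steps, not a model's error. Put to this step, the rule gives 49.7 kcal/mol plus 2.8 kcal/mol, or 52.5 kcal/mol: to the tenth the barrier computed in the conductor-like model of toluene; had nothing been added, 2.8 kcal/mol would lie between the two.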